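Start with the ring of atoms in which the bonds change, and to find it, read the reaction as drawn: `CO/[CH:5]=[CH:2]/[CH:4]=[CH2:8].N#C[C:7]#[CH:9]>>CO[C@H:5]1[CH:2]=[CH:4][CH2:8][CH:9]=[C:7]1C#N`. The step drawn here, read from left to right, is a Diels-Alder reaction with an alkyne as the dienophile. Which atoms make up that ring? Follow the labels: at the saddle point six reacting atoms form it, running C5, C2, C4, C8, C9, C7 and back to C5.

Now take the two molecules in turn. The diene is `[CH2:8]=[CH:4]/[CH:2]=[CH:5]/OC`, a chain of four carbons. Its double bonds are C2-C5 and C8-C4, and the single bond C4-C2 joins them. What sits on that chain? At one terminus, C5 carries a methoxy group and one hydrogen; at the other, C8 is a methylene end with two hydrogens. C2 and C4 carry one hydrogen each. The dienophile is `[CH:9]#[C:7]C#N`. You can see two triple bonds in it, and the one that reacts is C9-C7: C7 carries the cyano group and C9 carries one hydrogen. The triple bond inside the cyano group stays out of the reaction.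

Which atom pairs with which? Two bonds form. C8-C9 joins the methylene end of the diene to the hydrogen-bearing carbon of the alkyne, and C5-C7 joins the methoxy-bearing carbon to the cyano-bearing carbon. And what happens to the bonds between them? C2-C5 drops to a single bond, C8-C4 drops to a single bond, C4-C2 rises to a double bond, and C9-C7 drops to a double bond. No bond breaks outright.

What is new in the product, `CO[C@H:5]1[CH:2]=[CH:4][CH2:8][CH:9]=[C:7]1C#N`? You now have a six-membered carbon ring with two double bonds. C5 bears the methoxy group and a hydrogen and is a stereocentre as drawn, C7 bears the cyano group, and C8 is a ring methylene.

In this class two molecules meet at the saddle point; level, geometries and harmonic frequencies: B3LYP-D3(BJ)/def2-SVP; ideal gases, 298.15 K, 1 atm each; barriers count from the separated molecules. From electronic to Gibbs free energy a barrier adds three changes: zero-point energy, thermal enthalpy, and entropy times minus the temperature. In electronic energy 9.2 kcal/mol, in free energy 21.8 kcal/mol: this reaction's correction comes to +12.6 kcal/mol. By itself the entropy term is +12.2 kcal/mol: two molecules that moved freely are one unit at the saddle point, and that motion is now vibration. Four in five of 78 counted reactions of the class show a correction from +11.3 kcal/mol to +12.6 kcal/mol, median +12.2 kcal/mol; here it lies at the upper end of that range. What to try on a further reaction of the class: add 12.2 kcal/mol, allow a margin of 0.9 kcal/mol; at least four cases in five stayed inside that. This reaction's own sum, 21.4 kcal/mol, misses the computed 21.8 kcal/mol by 0.4 kcal/mol: inside the margin.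

How often such an estimate holds was counted on some computed cases of the class; for further cases it may hold less often.

This step's electronic barrier is better taken from ωB97M-V/def2-TZVP, which on the same geometries gives 17.0 kcal/mol.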